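Which bonds change in the step `[CH3:9][C:1](C)(C)[O:6][C:5](=[O:2])N(C(=S)OCCN1C(=O)c2ccccc2C1=O)c1c(F)ccc(c1)F>>[CH2:9]=[C:1](C)C.Fc1ccc(cc1N([C:5]([OH:2])=[O:6])C(=S)OCCN1C(=O)c2c(cccc2)C1=O)F`, what does its transition state look like, and how high is its barrier?

C1 carries three methyl groups, one of them C9, which bears H9, and C1 is also bonded to O6. O6 links C1 to the carbonyl carbon C5, whose double bond goes to O2. C5 is also bonded to a nitrogen, and that nitrogen bears a difluorophenyl ring and a thiocarbonyl carbon. The thiocarbonyl carbon carries an oxygen with a two-carbon chain that ends at the nitrogen of a cyclic imide.

The drawing shows a loss of isobutene from a tert-butyl carbamate.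

Comparing the two sides, one bond forms, O2-H9, and two break, C1-O6 and C9-H9. H9 is bonded to C9 in the reactant and to O2 in the product. C5-O2 drops to a single bond, while O6-C5 and C1-C9 each rise to a double bond.

What are the lengths of the bonds that break, before and at the transition state? The computation shows C1-O6 at 1.47 Å at the start of the path and C9-H9 at 1.09 Å at the path's start. The saddle point shows O2-H9 measuring 1.43 Å and C1-O6 at 2.24 Å and C9-H9 at 1.24 Å. For comparison, the new bond stands at O2-H9 at 0.98 Å at the product end of the path.

Here, GFN2-xTB supplied the Wiberg bond orders. What do these values say about the three bonds that form or break? They come out as O2-H9 with a bond order of 0.25 at the transition state, C1-O6 with a bond order of 0.16 and C9-H9 with a bond order of 0.56. For the three remaining bonds, the values are C5-O2 with a bond order of 1.40, O6-C5 with a bond order of 1.50 and C1-C9 with a bond order of 1.36.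

How high is the barrier? Behind both energies and geometries stands OrbMol v2, a neural network potential. The potential aims to copy ωB97M-V with def2-TZVPD. A small network taught on like steps at the potential's target DFT level corrected the electronic energies. Counting starts at the path's first minimum, with gas-phase electronic energy. In the calculation, this step has a 40.4 kcal/mol barrier. One initial conformer stands behind the barrier.

Where does the step end? Its computed balance is a 12.3 kcal/mol reaction energy between the path's two minima, the products staying together as one complex. Electronic energies hold no zero-point energy, and a hydrogen moves in this step.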